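In `[CH2:9]=[N+:1]=[N-:3].Fc1cc(F)cc([C:5]#[N:7])c1>>Fc1cc(F)cc([C:5]2=[N:7][N:3]=[N:1][CH2:9]2)c1`, the carbon C9 bears two hydrogen atoms and no other substituent, while the carbon C5 bears a benzene ring with two fluorine atoms on it. The atoms N3 and N7 stand at the ends of their molecules and bear no substituent at all. The first molecule is diazomethane, a chain of three heavy atoms running C9, N1, N3, drawn with a formal positive charge on the central N1 and a formal negative charge on the terminal N3. The second molecule is an aromatic nitrile: C5 and N7 make up its cyano group, and C5 is joined to a carbon of the benzene ring. The two ring carbons next to that carbon each carry a hydrogen atom. The fluorine atoms stand one position further round on either side, meta to the cyano group, with one hydrogen-bearing ring carbon between them. Neither fluorine atom, then, sits on a ring carbon adjacent to the one that bears C5.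

As drawn, from left to right, this step is a 1,3-dipolar cycloaddition of a diazo compound to a nitrile.

The product as drawn is `Fc1cc(F)cc([C:5]2=[N:7][N:3]=[N:1][CH2:9]2)c1`, a neutral molecule with a ring of five atoms, in the sequence C5, N7, N3, N1, C9. Two bonds form in this step: C9-C5 joins carbon to carbon, and N3-N7 joins nitrogen to nitrogen. C9-N1, a double bond in diazomethane, drops to a single bond. C5-N7, a triple bond in the cyano group, stands as a double bond in the product. Each pair of atoms that was bonded on the left remains bonded on the right, so the drawing shows no bond lost outright. C9 keeps its two hydrogen atoms and becomes the ring's methylene carbon, and C5 keeps the benzene ring, whose two fluorine atoms stay where they were. At the saddle point the reacting atoms C9, C5, N7, N3 and N1 form a ring of five atoms. The equation presents the two ends of the path alone. How far have C9-C5 and N3-N7 come at the saddle point, and where does this step stand among its like?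

How far a bond has come means the share that it has made of its change in Wiberg bond order between the path's two ends; energies are electronic, at B3LYP-D3(BJ)/def2-SVP, in the gas phase, counted from the complex of the two partners. 22.0 kcal/mol up to the saddle point, -9.7 kcal/mol from end to end of the path. The saddle point has C9-C5 at 2.03 Å (bond order 0.43) and N3-N7 at 2.35 Å (bond order 0.25). The 53 steps of its class, computed alike, have a median of 33% for how far the two forming bonds have come at the saddle point, and eight of ten lie between 28% and 37%; here it is 33% on the mean: this step lies inside that span. Halved at the median of their reaction energies, -10.0 kcal/mol, these steps show a median of 31% at the saddle points of the more downhill half and of 36% in the other half: in this class the bonds have come less far at the saddle points of the more downhill steps; this step is of the less downhill half. Three classes computed alike, in the order of their median reaction energies, each with that median and with the median of how far the bonds have come at its saddle points: 44 steps of the kind an uncatalysed four-centre hydrosilylation of a carbonyl group: -36.5 kcal/mol, 42%; 68 steps of the kind a [2+2] cycloaddition of two ketenes to a cyclobutane-1,3-dione: -27.8 kcal/mol, 39%; this step's own class, 53 steps: -10.0 kcal/mol, 33%. Of every 100 steps of this step's class 55 have the bond in C9-C5's place further along at the saddle point, 0 the one in N3-N7's place, and in 45 the two are level or no call can be made; for this step no call can be made. Within 5 points of the median of this step's class: there lie eight of ten or more of its steps, and so much a next step of the class has to allow for; less far the more downhill that next step is.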